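`CC(C)(C)c1ccc[c:5]([C:9](=O)[N:7]=[N+:4]=[N-:3])c1`

A benzene ring carries two groups here. One is a tert-butyl group, which stands meta to the other and carries no bond that changes in the drawing. The other group is the reacting unit, and it starts at the ring carbon C5. C5 bears the carbonyl carbon C9, and C9 bears an oxygen by a double bond and the azide group, a chain of the three nitrogens N7, N4 and N3. N7 is the nitrogen joined to C9, N4 is the central nitrogen with the formal positive charge, and N3 is the terminal nitrogen with the formal negative charge. The step is drawn as `CC(C)(C)c1ccc[c:5]([C:9](=O)[N:7]=[N+:4]=[N-:3])c1>>CC(C)(C)c1ccc[c:5]([N:7]=[C:9]=O)c1.[N:4]#[N:3]`. The step drawn here, read from left to right, is a Curtius rearrangement.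

Read across the arrow, C5-N7 forms, C5-C9 breaks and N7-N4 breaks, so the ring carbon C5 ends up on the nitrogen N7. C5 and N7 each stand in two of these three bonds. The carbon-oxygen double bond is drawn alike on both sides. C9-N7 is drawn single on the left and rises to a double bond on the right, which gives the isocyanate group of `CC(C)(C)c1cccc(N=C=O)c1`. N4 and N3 stay joined and stand apart as `[N:4]#[N:3]`, with N4-N3 drawn double on the left and triple on the right. The two sides are joined by one arrow, with no intermediate drawn. The drawing leaves open how these changes are spaced along the path and what they cost.

What follows is electronic energy at B3LYP-D3(BJ)/def2-SVP in the gas phase wherever nothing else is named, with each barrier counted from the minimum at the reactant end of the path. Bond orders are Wiberg bond orders in the IAO basis and charges are IAO charges.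

The bonds to look at are N7-N4, C5-N7 and C5-C9. In the calculation, at 1% of the stretch of the path in which the bonds change the electronic energy at B3LYP-D3(BJ)/def2-SVP in the gas phase is 17.0 kcal/mol above the minimum at the reactant end of the path, with C5-N7 at 2.36 Å (bond order 0.02), C5-C9 at 1.52 Å (0.94), N7-N4 at 1.35 Å (1.32).

Where does the transition state lie? The transition state lies at 22% of the stretch of the path in which the bonds change. Judged by how far the bond changes have come, the transition state is early. The path runs in one stage.

How high is the barrier? The climb is a barrier in electronic energy above the minimum at the reactant end of the path at B3LYP-D3(BJ)/def2-SVP in the gas phase that comes to 40.9 kcal/mol; beside it stands a barrier in electronic energy above the minimum at the reactant end of the path at ωB97M-V/def2-TZVP//B3LYP-D3(BJ)/def2-SVP in the gas phase that comes to 31.7 kcal/mol.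

Do the bonds change together or one after the other? Along the path C5-N7 lags behind N7-N4, and along the path N7-N4 changes before C5-C9. Bond by bond, N7-N4 is half changed at 16% of the stretch of the path in which the bonds change, C5-N7 is half changed at 44% of that stretch, and C5-C9 is half changed at 44% of that stretch.

The next place to look is N7 and N4 once more, with C5 beside them. Further on, at 24% of the stretch of the path in which the bonds change the electronic energy at B3LYP-D3(BJ)/def2-SVP in the gas phase is 40.6 kcal/mol above the minimum at the reactant end of the path, with C5-N7 at 2.09 Å (bond order 0.22), C5-C9 at 1.56 Å (0.78), N7-N4 at 1.82 Å (0.43).

The point at 24% of that stretch is not the path's end: its energy stands 87.6 kcal/mol above the minimum at the product end of the path. The step as a whole comes with a reaction energy of -47.0 kcal/mol in electronic energy between the minima at the two ends of the path at B3LYP-D3(BJ)/def2-SVP in the gas phase. With the geometries unchanged, a better level, ωB97M-V/def2-TZVP, gives this step a reaction energy of -55.1 kcal/mol.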